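Start with what hangs on the reacting atoms in `C[CH:9](O)[CH:6](O)/[C:7](O)=[CH:5]\[NH2:8]`. C9 carries a methyl group, a hydroxyl group and one hydrogen, and it is bonded to C6. C6 carries a hydroxyl group of its own and is bonded to C7. C7 bears a third hydroxyl group and is drawn with a double bond to C5, and C5 holds the amino nitrogen N8, one of whose hydrogens is H8. Every carbon of the chain from C9 to C7 has an oxygen on it, and the nitrogen sits at the other end of the alkene.

The products are `[H]/[N:8]=[CH:5]/[C:7](O)=[CH:6]\O` and `C[CH2:9]O`. Reading one side against the other, C6-C9 breaks and the molecule falls into two parts. N8-H8 breaks, and C9-H8 forms, so the hydrogen given up by nitrogen ends on the carbon that leaves, which makes that fragment ethanol. In the fragment that stays, the double bonds move along: N8-C5 rises to a double bond, C7-C5 drops to a single bond, and C6-C7 rises to a double bond. At the saddle point the reacting atoms H8, N8, C5, C7, C6 and C9 form a ring of six atoms.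

Two things are open for somebody who wants to quote this step. How high is the barrier for breaking a carbon-carbon bond in this way? And how far does the number depend on the level that is named beside it? A word on conventions comes in here: unless something else is named, an energy here is an electronic energy at B3LYP-D3(BJ)/def2-SVP in the gas phase, and a barrier is counted from the minimum at the reactant end of the path.

The geometries come from that level, and the other levels are single points on them. For this fragmentation, with the saddle point and the minima on both sides kept as optimised at B3LYP-D3(BJ)/def2-SVP, the barrier in electronic energy above the minimum at the reactant end of the path in the gas phase comes to 66.6 kcal/mol at B3LYP-D3(BJ)/def2-SVP, 67.1 kcal/mol at B3LYP/def2-SVP, 77.6 kcal/mol at M06-2X/def2-TZVP and 77.7 kcal/mol at ωB97M-V/def2-TZVP.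

Next, the energy between the two ends of the path. The geometry's own level gives a 3.3 kcal/mol reaction energy in electronic energy between the minima at the two ends of the path at B3LYP-D3(BJ)/def2-SVP in the gas phase. With the dispersion term left off, the calculation has a 1.4 kcal/mol reaction energy in electronic energy between the minima at the two ends of the path at B3LYP/def2-SVP//B3LYP-D3(BJ)/def2-SVP in the gas phase. The third level returns a 12.9 kcal/mol reaction energy in electronic energy between the minima at the two ends of the path at M06-2X/def2-TZVP//B3LYP-D3(BJ)/def2-SVP in the gas phase. The fourth yields a 12.2 kcal/mol reaction energy in electronic energy between the minima at the two ends of the path at ωB97M-V/def2-TZVP//B3LYP-D3(BJ)/def2-SVP in the gas phase.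

Now the shifts of the barrier against the geometry's own level, taken in the same order. For the first change, in electronic energy in the gas phase, the change from B3LYP-D3(BJ)/def2-SVP to B3LYP/def2-SVP//B3LYP-D3(BJ)/def2-SVP moves the barrier, counted from the minimum at the reactant end of the path, by 0.5 kcal/mol, which counts as about the same. For the second, in electronic energy in the gas phase, the change from B3LYP-D3(BJ)/def2-SVP to M06-2X/def2-TZVP//B3LYP-D3(BJ)/def2-SVP raises the barrier, counted from the minimum at the reactant end of the path, by 11.0 kcal/mol. For the third, in electronic energy in the gas phase, the change from B3LYP-D3(BJ)/def2-SVP to ωB97M-V/def2-TZVP//B3LYP-D3(BJ)/def2-SVP raises the barrier, counted from the minimum at the reactant end of the path, by 11.1 kcal/mol.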